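I start from the drawing: `[CH:3]#[N+:4][S-:7].C[C:8](C)=[CH:2]c1cccnc1>>C[C:8]1(C)[S:7][N:4]=[CH:3][C@@H:2]1c1cccnc1`. C8 carries two methyl groups. C2 carries one hydrogen and a six-membered ring with a nitrogen in it. C3 carries one hydrogen and is joined to N4 by a triple bond. N4 bears the positive formal charge, and S7, bonded to N4, bears the negative one. Those are the reacting atoms, and I commit to what the labels demand. C3-C2 forms. S7-C8 forms. C3-N4 drops to a double bond. C2-C8 drops to a single bond. The product as drawn has a five-membered ring.

As drawn, from left to right, this step is a 1,3-dipolar cycloaddition of a nitrile sulfide to an alkene.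

Now I pin down where the numbers come from. The saddle point and the minima on both sides were optimised at B3LYP-D3(BJ)/def2-SVP. Every other level here is a single point on those geometries. I ask three things. How high is the barrier at each level? What is the reaction energy at each level? How far does each barrier stand from the one at the level of the optimisation?

Unless something else is named, an energy here is an electronic energy at B3LYP-D3(BJ)/def2-SVP in the gas phase, and a barrier is counted from the separated molecules.

I take the levels one at a time, beginning with the level of the optimisation. The step has a 5.2 kcal/mol barrier in electronic energy above the separated molecules at B3LYP-D3(BJ)/def2-SVP in the gas phase. Beside it I write down a reaction energy in electronic energy between the separate, relaxed molecules of the two sides at B3LYP-D3(BJ)/def2-SVP in the gas phase that comes to -44.2 kcal/mol.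

Next I change the basis set alone. Now the step has a 5.3 kcal/mol barrier in electronic energy above the separated molecules at B3LYP-D3(BJ)/6-31G(d)//B3LYP-D3(BJ)/def2-SVP in the gas phase. For the two sides I note a reaction energy in electronic energy between the separate, relaxed molecules of the two sides at B3LYP-D3(BJ)/6-31G(d)//B3LYP-D3(BJ)/def2-SVP in the gas phase that comes to -45.4 kcal/mol. Set against B3LYP-D3(BJ)/def2-SVP, B3LYP-D3(BJ)/6-31G(d)//B3LYP-D3(BJ)/def2-SVP moves the barrier, counted from the separated molecules, by 0.2 kcal/mol, which counts as about the same, both in electronic energy in the gas phase.

Now the functional changes, and the basis set with it. The step has a 7.0 kcal/mol barrier in electronic energy above the separated molecules at PBE0-D3(BJ)/def2-TZVP//B3LYP-D3(BJ)/def2-SVP in the gas phase. For the two sides I note a reaction energy in electronic energy between the separate, relaxed molecules of the two sides at PBE0-D3(BJ)/def2-TZVP//B3LYP-D3(BJ)/def2-SVP in the gas phase that comes to -51.2 kcal/mol. Set against B3LYP-D3(BJ)/def2-SVP, PBE0-D3(BJ)/def2-TZVP//B3LYP-D3(BJ)/def2-SVP raises the barrier, counted from the separated molecules, by 1.8 kcal/mol, both in electronic energy in the gas phase.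

One level remains, with another functional on that same basis set. The step has a 12.0 kcal/mol barrier in electronic energy above the separated molecules at ωB97X-D/def2-TZVP//B3LYP-D3(BJ)/def2-SVP in the gas phase. For the two sides I note a reaction energy in electronic energy between the separate, relaxed molecules of the two sides at ωB97X-D/def2-TZVP//B3LYP-D3(BJ)/def2-SVP in the gas phase that comes to -47.8 kcal/mol. Set against B3LYP-D3(BJ)/def2-SVP, ωB97X-D/def2-TZVP//B3LYP-D3(BJ)/def2-SVP raises the barrier, counted from the separated molecules, by 6.9 kcal/mol, both in electronic energy in the gas phase.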